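`CC(=O)c1ccc([C@H:6]2[CH:8]=[CH:2][CH:4]=[CH:7]2)cc1`

Which quantity moves along with the barrier when the group on C6 is all that changes?

I start with the drawing, and I take one member as my model: `CC(=O)c1ccc([C@H:6]2[CH:8]=[CH:2][CH:4]=[CH:7]2)cc1>>CC(=O)c1ccc([C:6]2=[CH:8][CH:2]=[CH:4][CH2:7]2)cc1`. The ring has five carbons: C6, C8, C2, C4 and C7. C6 carries H6 and the varied group. C7 is a ring neighbour of C6. H6 leaves C6 and lands on C7. One bond forms, H6-C7. One bond breaks, H6-C6. The double bonds shift in the same step. C6-C8 rises to a double bond. C2-C4 rises to a double bond. C8-C2 drops to a single bond. C4-C7 drops to a single bond. The product has its methylene at C7, and the group now stands on a doubly bonded ring carbon. All twelve members share these labels and these changes, and I can speak of C6 and C7 throughout.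

What differs, then? One thing: the group on C6. It sits directly on the carbon that gives up H6. I sort the members by the atom that binds to C6, and I commit to that grouping.

Six members bind through a carbon of a ring. In the 4-acetylphenyl member the acetyl group stands opposite the point of attachment. The 2-chlorophenyl member has its chlorine next to that point. The pentafluorophenyl member has fluorine on all five free ring positions. The 3,5-difluorophenyl member has two fluorines. The 4-pyridyl member has its ring nitrogen opposite the point of attachment. The oxazol-2-yl member, `C1=CC(c2ncco2)C=C1`, binds through the ring carbon between nitrogen and oxygen.

Two members bind through a chain methylene: benzyl and (methoxycarbonyl)methyl. The carbamoyl member, `NC(=O)C1C=CC=C1`, binds through a carbonyl carbon. Two members bind through nitrogen: acetamido and methoxycarbonylamino. The acetoxy member, `CC(=O)OC1C=CC=C1`, binds through oxygen.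

That makes five kinds of binding atom. Now I have two open questions. How high is the climb in each member? And what else changes from member to member along with it?

I need energies now. Energies are given in electronic energy at ωB97M-V/def2-TZVP//B3LYP-D3(BJ)/def2-SVP in the gas phase, unless something else is named, and a barrier is counted from the minimum at the reactant end of the path.

I set neighbours side by side. I begin with a ring group and a chain group. The barrier in electronic energy above the minimum at the reactant end of the path at ωB97M-V/def2-TZVP//B3LYP-D3(BJ)/def2-SVP in the gas phase for the 4-acetylphenyl member, 24.1 kcal/mol, and that for the (methoxycarbonyl)methyl member, 24.9 kcal/mol, are about the same. Now the two groups bound through nitrogen. The barrier in electronic energy above the minimum at the reactant end of the path at ωB97M-V/def2-TZVP//B3LYP-D3(BJ)/def2-SVP in the gas phase for the acetamido member, 25.2 kcal/mol, and that for the methoxycarbonylamino member, 25.5 kcal/mol, are about the same. Next comes a ring carbon beside a carbonyl carbon. The barrier in electronic energy above the minimum at the reactant end of the path at ωB97M-V/def2-TZVP//B3LYP-D3(BJ)/def2-SVP in the gas phase for the 2-chlorophenyl member, 24.3 kcal/mol, and that for the carbamoyl member, 23.5 kcal/mol, are about the same. The two fluorine-bearing rings are next. The barrier in electronic energy above the minimum at the reactant end of the path at ωB97M-V/def2-TZVP//B3LYP-D3(BJ)/def2-SVP in the gas phase for the pentafluorophenyl member, 25.0 kcal/mol, and that for the 3,5-difluorophenyl member, 24.2 kcal/mol, are about the same. Then I put the oxazole ring beside the oxygen-bound group. The barrier in electronic energy above the minimum at the reactant end of the path at ωB97M-V/def2-TZVP//B3LYP-D3(BJ)/def2-SVP in the gas phase for the acetoxy member, 26.9 kcal/mol, is higher than that for the oxazol-2-yl member, 22.8 kcal/mol. Two members remain. The barrier in electronic energy above the minimum at the reactant end of the path at ωB97M-V/def2-TZVP//B3LYP-D3(BJ)/def2-SVP in the gas phase for the 4-pyridyl member, 24.0 kcal/mol, and that for the benzyl member, 25.0 kcal/mol, are about the same. Over all twelve I note a range of 4.1 kcal/mol between the lowest and the highest value of the barrier in electronic energy above the minimum at the reactant end of the path at ωB97M-V/def2-TZVP//B3LYP-D3(BJ)/def2-SVP in the gas phase in the series.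

Now I look at the moving hydrogen itself. The bond orders are of Wiberg's kind, in the IAO basis and the charges are IAO charges, at B3LYP-D3(BJ)/def2-SVP. Where on the path does the saddle point stand? The transition state is central in all twelve members.

I take the acetamido member and read the two bonds to H6. H6-C6 at the transition state of the acetamido member, 1.31 Å, is shorter than H6-C7, 1.36 Å. Now the bond orders of that member. H6-C7 has made 43% of its change in bond order at the transition state of the acetamido member, and H6-C6 has made 48% of its change in bond order. H6-C6 and H6-C7 are about equally far along at the transition state of the acetamido member.

The benzyl member gets the same two checks. H6-C7 at the transition state of the benzyl member, 1.32 Å, and H6-C6, 1.31 Å, are about the same. At the transition state of the benzyl member, H6-C6 and H6-C7 are about equally far along.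

Next I read the lengths in the oxazol-2-yl member. H6-C7 at the transition state of the oxazol-2-yl member, 1.35 Å, is longer than H6-C6, 1.28 Å. I do the same for the acetoxy member. H6-C7 at the transition state of the acetoxy member, 1.34 Å, and H6-C6, 1.31 Å, are about the same.

I leave the lengths there and turn to one atom. C6 carries the varied group and gives up H6. I ask what charge it holds at the saddle point, member by member, in my five kinds.

For the groups bound through nitrogen and oxygen I read a charge of 0.04 e on C6 at the transition state of the acetamido member, a charge of 0.03 e on C6 at the transition state of the methoxycarbonylamino member and a charge of 0.12 e on C6 at the transition state of the acetoxy member. The chain methylenes and the carbonyl carbon bring a charge of -0.04 e on C6 at the transition state of the benzyl member, a charge of -0.06 e on C6 at the transition state of the (methoxycarbonyl)methyl member and a charge of -0.12 e on C6 at the transition state of the carbamoyl member. Three of the ring groups come with a charge of -0.06 e on C6 at the transition state of the 4-acetylphenyl member, a charge of -0.06 e on C6 at the transition state of the 2-chlorophenyl member and a charge of -0.07 e on C6 at the transition state of the pentafluorophenyl member. The other three come with a charge of -0.07 e on C6 at the transition state of the 3,5-difluorophenyl member, a charge of -0.07 e on C6 at the transition state of the 4-pyridyl member and a charge of -0.09 e on C6 at the transition state of the oxazol-2-yl member.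

Does the charge on C6 at the transition state go along with the barrier here?

Among the twelve members, in every pair that differs in both, the lower barrier in electronic energy above the minimum at the reactant end of the path at ωB97M-V/def2-TZVP//B3LYP-D3(BJ)/def2-SVP in the gas phase goes with the more negative charge on C6 at the transition state; in three further pairs the barrier differs though that charge does not.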